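As drawn in `C[CH2:6]C.[H]/[N:4]=[CH:1]/[CH:7]=[C:2]=[NH:5]>>[H]/[N:5]=[C:2](/[CH:7]=[CH:1]\[NH2:4])[CH:6](C)C`, the reacting carbon C6 is the central carbon of propane and carries two methyl groups beside H6, while the reacting carbon C2 of the open chain carries no hydrogen and stands between C7 and N5. What changes in this step is this: a carbon-carbon bond forms, a hydrogen-nitrogen bond forms, a carbon-hydrogen bond breaks, a carbon-carbon single bond becomes a double bond, a carbon-carbon double bond becomes a single bond and a carbon-nitrogen double bond becomes a single bond; the class of this step holds steps that start from two molecules, taken from a public data set and computed anew, that share one pattern of such changes with it. For the class it counts which bonds change and which of them share an atom, nothing else in the molecules; no member has more than 9 non-hydrogen atoms. The chain, `[H]/[N:4]=[CH:1]/[CH:7]=[C:2]=[NH:5]`, has five non-hydrogen atoms in the sequence N4, C1, C7, C2, N5. N4 and N5 each bear one hydrogen, as do C1 and C7. Double bonds link N4 to C1, C7 to C2 and C2 to N5, and a single bond links C1 to C7, which places two cumulated double bonds at C2. Propane, `C[CH2:6]C`, contributes its central carbon and one of the hydrogens on it. C6-C2 forms between the two molecules. C6-H6 breaks and N4-H6 forms at the other end of the chain, which takes H6 from carbon to nitrogen. Along the chain, N4-C1 drops to a single bond, C7-C1 rises to a double bond and C2-C7 drops to a single bond. At the saddle point, six of the seven named atoms form a ring and the remaining labelled atom lies outside it. The product, `[H]/[N:5]=[C:2](/[CH:7]=[CH:1]\[NH2:4])[CH:6](C)C`, has an isopropyl group on C2, with C6 as its attachment point, and an amino group at N4, where H6 now stands beside the original hydrogen. Both barriers are electronic energies in the gas phase, counted from the separated molecules, on geometries from B3LYP-D3(BJ)/def2-SVP. -7.4 kcal/mol: by so much this step's barrier moves from B3LYP/def2-SVP, 46.9 kcal/mol, to B3LYP-D3(BJ)/def2-SVP, 39.5 kcal/mol. In its class, 51 steps computed alike, the same change comes to -6.1 kcal/mol in the median and to between -7.5 kcal/mol and -5.0 kcal/mol in eight of ten: this step lies inside that span. For a next step of this class computed alike: add the class's median to the barrier at B3LYP/def2-SVP and allow for 1.4 kcal/mol: in eight of ten or more of these steps the sum lay that near the barrier at B3LYP-D3(BJ)/def2-SVP. With nothing added this step's barriers at B3LYP/def2-SVP and at B3LYP-D3(BJ)/def2-SVP lie 7.4 kcal/mol apart; the class's median added gives a sum of 40.8 kcal/mol, 1.3 kcal/mol away: within the allowance. This step belongs to the 51 steps counted.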